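Which bonds have to be made and broken in `C[N+:8](C)([O-:9])[CH2:3]/[CH:6]=[CH:4]/c1ccoc1>>C[N:8](C)[O:9][C@H:4](c1ccoc1)[CH:6]=[CH2:3]`, and what barrier does the calculation give for the step?

C4-O9 has to form, and C3-N8 has to break. The step drawn here, read from left to right, is a [2,3]-Meisenheimer rearrangement of an allylic amine oxide. The reactant is an overall neutral molecule with two formal charges. N8 is a positive nitrogen carrying two methyl groups, the methylene carbon C3 and the oxygen O9, and O9 carries the negative charge. C3 is bonded to C6, and C6 is joined to C4 by a trans double bond. C4 carries one hydrogen and a furan ring, attached through a ring carbon that has no bond to the ring oxygen. In the product, O9 is bonded to C4, and N8 is a neutral nitrogen bearing the two methyl groups and O9, with both formal charges gone. C4-C6 drops to a single bond and C6-C3 rises to a double bond, making C3 a terminal methylene end. C4 is a stereocentre, bearing hydrogen, the furan ring, O9 and C6.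

On geometries from B3LYP-D3(BJ)/def2-SVP throughout: electronic energies in the gas phase, with barriers from the reactant at its lowest located minimum. This step's barrier reads 11.8 kcal/mol at B3LYP-D3(BJ)/def2-SVP and 23.6 kcal/mol at ωB97M-V/def2-TZVP, a move by +11.8 kcal/mol. In its class the 91 steps computed alike have a median move of +10.7 kcal/mol; eight of ten moves range from +8.9 kcal/mol to +11.9 kcal/mol: this step lies inside that span. For a next step of this class computed alike, add the class's median to its barrier at B3LYP-D3(BJ)/def2-SVP and allow 1.8 kcal/mol either way for the barrier at ωB97M-V/def2-TZVP: among the steps counted the allowance covered eight of ten or more. If nothing is added, this step's barrier at B3LYP-D3(BJ)/def2-SVP is 11.8 kcal/mol off the one at ωB97M-V/def2-TZVP; adding the median gives 22.5 kcal/mol and leaves 1.1 kcal/mol: within the allowance. This step belongs to the 91 steps counted.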